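Notes to self on the propene addition to the three-membered ring. The forecaster could see the two drawn structures, the list of bonds that change, and the conditions asked about. It could see no energy, no length and no bond order from the calculation.

The cast: partner A is `C[C:6]1=[N:1][NH:7]1`, which bears N1, C6, N7 and H7, and partner B is `[CH2:3]=[CH:8]C`, which bears C3 and C8. The whole step is `C[C:6]1=[N:1][NH:7]1.C[CH:8]=[CH2:3]>>C[C:6]1([CH:8](C)[CH3:3])[N:1]=[N:7]1`. Reading the drawing: H7 sits on N7 in the ring of partner A, and C6 is the ring carbon with the methyl group. N7-H7 breaks, C3-H7 forms on the unsubstituted end of partner B, and C6-C8 forms at the methyl-bearing carbon. Inside the ring, C6-N1 drops to a single bond and N1-N7 rises to a double bond. C8-C3 drops to a single bond.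

Now the forecast. The forecaster pictured a single cyclic transfer of hydrogen with the carbon-carbon bond made in the same event. It reasoned that the starting ring is an unfavourable tautomer, and that the product ring should be the more stable form. It reasoned that a weak pi bond would be traded for a sigma bond, so the step should release plenty of energy. On these grounds the forecaster expected an early transition state. The new carbon-carbon contact should then still be long, and the bond from nitrogen to hydrogen should be stretched only slightly. For the barrier, the forecaster argued that propene would be an unactivated acceptor and that the cyclic arrangement would cost something. It expected the gain in the ring and the polar match to keep the barrier below that of an ordinary reaction of this type between plain alkenes.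

Then the calculation, geometry to begin with. As for the course of the path, the path has a single stage. The saddle point shows C3-H7 at 1.74 Å and C6-C8 at 2.01 Å and N7-H7 at 1.10 Å at the transition state. For reference, the path starts with N7-H7 at 1.03 Å at the reactant end of the path, and it finishes with C6-C8 at 1.53 Å at the product end of the path. The saddle point has a single imaginary frequency of 615i cm-1.

How far has each bond gone? A word on definitions: the bond orders are of Wiberg's kind, in the IAO basis and the charges are IAO charges, at B3LYP-D3(BJ)/def2-SVP. The calculation finds that C6-C8 has made 45% of its change in bond order at the transition state, while N7-H7 has made 16% of its change in bond order. For the third bond, C3-H7 has made 16% of its change in bond order. Averaged, on average the three forming and breaking bonds stand at 26% of their change in bond order. The calculation also gives a synchronicity of 0.63 at the transition state.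

Energies next. The convention for these notes: barriers are counted from the complex of the two partners; unless something else is named they are given in electronic energy, in the gas phase, at M06-2X/def2-TZVP//B3LYP-D3(BJ)/def2-SVP. The calculation gives a reaction energy of -40.9 kcal/mol in electronic energy between the minima at the two ends of the path at M06-2X/def2-TZVP//B3LYP-D3(BJ)/def2-SVP in the gas phase. For the climb, the calculation gives a barrier of 29.9 kcal/mol in electronic energy above the complex of the two partners at M06-2X/def2-TZVP//B3LYP-D3(BJ)/def2-SVP in the gas phase.

I also want the cost split by partner. According to the calculation, the 26.3 kcal/mol of electronic energy to distort partner A, the 9.5 kcal/mol of electronic energy to distort partner B and the electronic interaction energy of -16.9 kcal/mol between them add up to the barrier of 18.9 kcal/mol in electronic energy above the separated molecules at B3LYP-D3(BJ)/def2-SVP in the gas phase. Between the two partners, the electronic distortion energy of partner B at B3LYP-D3(BJ)/def2-SVP in the gas phase, 9.5 kcal/mol, is smaller than that of partner A, 26.3 kcal/mol.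

Verdicts, one guess at a time. On the height of the climb: the blind forecast of 23.0 kcal/mol for the barrier in electronic energy above the complex of the two partners at M06-2X/def2-TZVP//B3LYP-D3(BJ)/def2-SVP in the gas phase came out 6.9 kcal/mol too low. On where the saddle point lies along the path: the blind forecast that the transition state would be early holds: the transition state is early. On the new carbon-carbon contact: the blind forecast of 2.25 Å for C6-C8 at the transition state came out 0.24 Å too long. On the bond that gives up the hydrogen: the forecast of 1.22 Å for N7-H7 came out 0.12 Å too long, which counts as a hit. With the geometries unchanged, a better level, ωB97M-V/def2-TZVP, gives this step a barrier of 27.8 kcal/mol above the separated molecules.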